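The step to work through: `CC[N:3]=[N+:7]=[N-:5].C[C:6]1=[CH:1]C1>>CC[N:3]1[N:7]=[N:5][C@:6]2(C)C[C@H:1]12`. The step drawn here, read from left to right, is a 1,3-dipolar cycloaddition of an azide to an alkene. Two bonds form, N3-C1 and N5-C6, and no bond breaks outright. N3-N7 drops to a single bond. C1-C6 drops to a single bond. On the left stands an azide: a chain of three nitrogens, N3, N7 and N5, with a formal plus charge on N7 and a formal minus charge on N5. N3 carries an ethyl group. Its partner is a cyclopropene, a three-membered carbon ring with its double bond between C1 and C6 and a methylene group as the third ring atom. C6 bears a methyl group, C1 one hydrogen. On the right stands one neutral bicyclic molecule: a five-membered ring of N3, N7, N5, C6 and C1, fused to the three-membered ring at C1 and C6. The drawing defines the configuration at both of these carbons. The energies are electronic, in the gas phase; by reaction energy is meant the difference between the separate, relaxed molecules of the two sides; the geometries come from B3LYP-D3(BJ)/def2-SVP and stay the same at both levels. This step's reaction energy is -52.6 kcal/mol at B3LYP-D3(BJ)/def2-SVP and -45.8 kcal/mol at B3LYP-D3(BJ)/def2-TZVP; that is a shift of +6.8 kcal/mol. Among the 636 steps counted for this class, the same change of level shifts the reaction energy by +6.8 kcal/mol in the median, by +6.1 kcal/mol to +8.1 kcal/mol in eight of ten; this step, one of those counted, lies inside that span. On a further step of the class, add 6.8 kcal/mol to its reaction energy at B3LYP-D3(BJ)/def2-SVP to estimate the one at B3LYP-D3(BJ)/def2-TZVP, with a margin of 1.3 kcal/mol, that span's farthest reach from its median; what the margin covers is the shift's spread among the counted steps, not the error of either level. Worked on this step, -52.6 kcal/mol plus 6.8 kcal/mol makes -45.8 kcal/mol: the value at B3LYP-D3(BJ)/def2-TZVP, to the tenth.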